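Notes to self on this pair. Start from the ring as drawn, `O=[c:2]1[o:8][c:7](-c2cc(F)cc(F)c2)[n:4][s:6]1`, with its partner `O=[c:2]1[o:8][c:7](-c2ccc(Cl)cc2)[n:4][s:6]1`. Each ring has five atoms. C2 bears the carbonyl oxygen and is bonded to S6 and O8. C7 bears the aryl group and is bonded to O8 and N4, and N4 is bonded to S6. The reaction as drawn is `O=[c:2]1[o:8][c:7](-c2cc(F)cc(F)c2)[n:4][s:6]1>>O=[C:2]=[O:8].Fc1cc(F)cc([C:7]#[N+:4][S-:6])c1`. C7-O8 and S6-C2 break in the same step, and carbon dioxide leaves with C2 and O8. C7, N4 and S6 stay on the aryl group as a chain, drawn with a positive charge on N4 and a negative one on S6.

The one change sits on C7, an atom of a breaking bond: 3,5-difluorophenyl in one member, 4-chlorophenyl in the other. The halogens themselves stand further off, on the aryl ring, with fluorine at both meta positions or chlorine at the para position.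

The forecaster pictured C7 as electron-poor in the transition state, and it reasoned that density flowing in from the aryl ring should help. The forecaster assumed that both rings would withdraw electrons, but that they would differ in strength. It reasoned that two meta fluorines would pull through the bonds alone. It argued that a para chlorine would pull too but give some density back into the ring. It concluded that the 4-chlorophenyl ring should be the better donor and should give the lower barrier. It expected the gap to stay limited, with the aryl ring one bond removed from the breaking bonds.

Barriers are counted from the reactant at its lowest located minimum; unless something else is named they are given in electronic energy, in the gas phase, at ωB97M-V/def2-TZVP//B3LYP-D3(BJ)/def2-SVP. The blind forecast that the 4-chlorophenyl member would have the lower barrier holds: the barrier in electronic energy above the reactant at its lowest located minimum at ωB97M-V/def2-TZVP//B3LYP-D3(BJ)/def2-SVP in the gas phase for the 3,5-difluorophenyl member, 43.3 kcal/mol, is higher than that for the 4-chlorophenyl member, 42.0 kcal/mol. On the size of the gap, the blind forecast of 1.0 kcal/mol for the gap by which the 4-chlorophenyl member would lie below the other, both barriers taken in electronic energy above the reactant at its lowest located minimum at ωB97M-V/def2-TZVP//B3LYP-D3(BJ)/def2-SVP in the gas phase, came out 0.3 kcal/mol too small, which counts as a hit. The barrier in electronic energy above the reactant at its lowest located minimum at ωB97M-V/def2-TZVP//B3LYP-D3(BJ)/def2-SVP in the gas phase of the 3,5-difluorophenyl member lies 1.3 kcal/mol above that of the 4-chlorophenyl member.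

Now the transition states. By bond order is meant the Wiberg bond order in the IAO basis, at B3LYP-D3(BJ)/def2-SVP. The aryl group stands on C7. The next bond to ask about is C7-O8, and then S6-C2. The two members are about the same in the C7-O8 distance, the S6-C2 distance, the share of its change in bond order that C7-O8 has made and the share of its change in bond order that S6-C2 has made, all at the transition state. Within each member, C7-O8 is further along than S6-C2 at the transition state of the 4-chlorophenyl member, and at the transition state of the 3,5-difluorophenyl member, S6-C2 is less advanced than C7-O8. As for the place on the path, the transition state is late in both members.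

Where does the step end? At the separated carbon dioxide and chain fragment, the reaction energy in electronic energy between the separate, relaxed molecules of the two sides at ωB97M-V/def2-TZVP//B3LYP-D3(BJ)/def2-SVP in the gas phase for the 4-chlorophenyl member, 22.3 kcal/mol, and that for the 3,5-difluorophenyl member, 22.8 kcal/mol, are about the same. Back to the barriers for a last look, the barrier in electronic energy above the reactant at its lowest located minimum at B3LYP-D3(BJ)/def2-SVP in the gas phase for the 4-chlorophenyl member, 34.2 kcal/mol, and that for the 3,5-difluorophenyl member, 35.1 kcal/mol, are about the same.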